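`FC(F)(F)C[C:5](CC(F)(F)F)=[O+:9][O-:2].N#CCC[NH2:6]`

At C5 of `[O-:2][O+:9]=[C:5](CC(F)(F)F)CC(F)(F)F` stand two methylene groups, each carrying a trifluoromethyl group, and C5 is double-bonded to O9, which in turn is bonded to O2. At N6 of `N#CCC[NH2:6]` stand two hydrogens, H6 among them, and a chain of two methylene groups that ends in a cyano group. With labels on the reacting atoms, the step is `FC(F)(F)C[C:5](CC(F)(F)F)=[O+:9][O-:2].N#CCC[NH2:6]>>N#CCC[NH:6][C:5](CC(F)(F)F)(CC(F)(F)F)[O:9][OH:2]`.

The step drawn here, read from left to right, is an addition of an N-H bond across a carbonyl oxide.

What stands on each side? On the left are two separate molecules: the carbonyl oxide, which is neutral overall with a formal positive charge on O9 and a formal negative charge on O2, and the amine with its nitrile end. On the right is one molecule, `N#CCCNC(CC(F)(F)F)(CC(F)(F)F)OO`, which holds all the atoms of both partners and carries no formal charges.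

Which bonds are new, and which are gone? C5-N6 is a new bond, and it joins the amine nitrogen to the carbon of the carbonyl oxide. O2-H6 is also a new bond. N6-H6 breaks, and H6 passes from N6 to O2. C5-O9 drops to a single bond.

What sits at the reacting atoms on the product side? C5 carries four single bonds: to the two methylene carbons, to N6 and to O9. N6 is bonded to C5, to its chain and to one hydrogen. O2 is the end of a hydroperoxy group, bonded to O9 and the former H6.

Each reaction energy is taken between the separate, relaxed molecules of the two sides; all energies are electronic energies in the gas phase; one set of geometries, optimised at B3LYP-D3(BJ)/def2-SVP, serves both levels. For this step the calculation gives a reaction energy of -39.2 kcal/mol at B3LYP/def2-SVP and of -46.7 kcal/mol at B3LYP-D3(BJ)/def2-SVP, a shift of -7.5 kcal/mol. For this class (41 counted steps), the shift has a median of -6.8 kcal/mol, eight of ten from -8.6 kcal/mol to -5.0 kcal/mol; this step is among those counted and lies inside that span. As to a further step of the class, the reaction energy at B3LYP-D3(BJ)/def2-SVP is estimated as the one at B3LYP/def2-SVP less 6.8 kcal/mol, usually to within 1.8 kcal/mol, as far as that span reaches from the median; what the margin covers is the shift's spread among the counted steps, not the error of either level. For this step the rule yields -39.2 kcal/mol less 6.8 kcal/mol, that is -46.0 kcal/mol; the value computed at B3LYP-D3(BJ)/def2-SVP is -46.7 kcal/mol; the two values lie 0.7 kcal/mol apart, inside the margin; without the median shift the two values lie 7.5 kcal/mol apart.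

How often such an estimate holds was counted on some computed cases of the class; for further cases it may hold less often.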